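Exam question: how high is the barrier of `C[C:5](=O)[O:9]/[CH:7]=[C:1](/F)[C:4](C)=[O:2]>>C[C:5](=O)[O:2]/[C:4](C)=[C:1](/F)[CH:7]=[O:9]`, and which numbers can be quoted for it?

In the reactant, C5 is the carbonyl carbon of an acetyl group and sits on O9. O9 is bound to C7, which bears one hydrogen and is double-bonded to C1. C1 bears a fluorine and is joined to C4, a ketone carbon that carries a methyl group and the carbonyl oxygen O2. In the product, the acetyl group sits on O2, and C7 is an aldehyde carbon with O9 as its carbonyl oxygen. The bond O2-C5 forms and O9-C5 breaks. C4-C1 rises to a double bond, C7-O9 rises to a double bond, O2-C4 drops to a single bond, and C1-C7 drops to a single bond.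

As drawn, from left to right, this step is a 1,5-shift of an acyl group between the two oxygens of an enol ester of a 1,3-dicarbonyl compound.

The forecaster pictured C5 bound to both oxygens at the saddle point. It reasoned that the acetyl group would distort and that charge would separate. The forecaster expected the fluorine on C1 to make O2 a weaker nucleophile toward C5 and to help the fragment around O9 leave; it assumed that the two effects would cancel. For the two ends of the step, the forecaster reasoned that changing a ketone into an aldehyde would cost energy. It expected the product's more substituted alkene and conjugated aldehyde to recover much of that cost, and it judged the net change to be uphill.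

Now the saddle point itself. For all that comes, energies are given in electronic energy at ωB97M-V/def2-TZVP//B3LYP-D3(BJ)/def2-SVP in the gas phase, unless something else is named, and a barrier is counted from the reactant at its lowest located minimum. The calculation finds a barrier of 19.8 kcal/mol in electronic energy above the reactant at its lowest located minimum at ωB97M-V/def2-TZVP//B3LYP-D3(BJ)/def2-SVP in the gas phase. The blind forecast of 29.0 kcal/mol for the barrier in electronic energy above the reactant at its lowest located minimum at ωB97M-V/def2-TZVP//B3LYP-D3(BJ)/def2-SVP in the gas phase was 9.2 kcal/mol too high.

Zero-point energy comes first among the other kinds of energy. The step then shows a barrier of 19.2 kcal/mol in electronic energy with zero-point energy above the reactant at its lowest located minimum at ωB97M-V/def2-TZVP//B3LYP-D3(BJ)/def2-SVP in the gas phase. Going from electronic energy to electronic energy with zero-point energy at B3LYP-D3(BJ)/def2-SVP in the gas phase moves the barrier, counted from the reactant at its lowest located minimum, by 0.6 kcal/mol, which counts as about the same.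

The enthalpy of activation is the enthalpy of the saddle point minus that of the reactant, with zero-point and thermal energy included. The computed value is a barrier of 18.6 kcal/mol in enthalpy above the reactant at its lowest located minimum at ωB97M-V/def2-TZVP//B3LYP-D3(BJ)/def2-SVP in the gas phase. Going from electronic energy to enthalpy at B3LYP-D3(BJ)/def2-SVP in the gas phase lowers the barrier, counted from the reactant at its lowest located minimum, by 1.2 kcal/mol.

Free energy is next, and here the step has a barrier of 20.2 kcal/mol in free energy (harmonic, 1 atm) above the reactant at its lowest located minimum at ωB97M-V/def2-TZVP//B3LYP-D3(BJ)/def2-SVP in the gas phase. Going from electronic energy to free energy (harmonic, 1 atm) at B3LYP-D3(BJ)/def2-SVP in the gas phase moves the barrier, counted from the reactant at its lowest located minimum, by 0.4 kcal/mol, which counts as about the same. The treatment of low modes brings a barrier of 20.0 kcal/mol in free energy (low modes after Grimme, 1 atm) above the reactant at its lowest located minimum at ωB97M-V/def2-TZVP//B3LYP-D3(BJ)/def2-SVP in the gas phase. The standard state is the last choice to make. The harmonic treatment then gives a barrier of 20.2 kcal/mol in free energy (harmonic, 1 M) above the reactant at its lowest located minimum at ωB97M-V/def2-TZVP//B3LYP-D3(BJ)/def2-SVP in the gas phase, and the treatment of low modes gives a barrier of 20.0 kcal/mol in free energy (low modes after Grimme, 1 M) above the reactant at its lowest located minimum at ωB97M-V/def2-TZVP//B3LYP-D3(BJ)/def2-SVP in the gas phase.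

What remains is where the step leads. The path ends with a 0.1 kcal/mol reaction energy in electronic energy between the minima at the two ends of the path at B3LYP-D3(BJ)/def2-SVP in the gas phase. The step has a 0.7 kcal/mol reaction energy in electronic energy between the minima at the two ends of the path at ωB97M-V/def2-TZVP//B3LYP-D3(BJ)/def2-SVP in the gas phase. The reaction also has a 1.9 kcal/mol reaction energy in electronic energy between the separate, relaxed molecules of the two sides at ωB97M-V/def2-TZVP//B3LYP-D3(BJ)/def2-SVP in the gas phase. The blind forecast of 2.0 kcal/mol for the reaction energy in electronic energy between the separate, relaxed molecules of the two sides at ωB97M-V/def2-TZVP//B3LYP-D3(BJ)/def2-SVP in the gas phase was 0.1 kcal/mol too high, which counts as a hit.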